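Six atoms make up the ring in which the bonds change in `CS[C:4](=[S:9])[O:5][CH2:8]/[CH:3]=[CH:7]/Br>>CS[C:4]([S:9][C@@H:7](Br)[CH:3]=[CH2:8])=[O:5]`: S9, C4, O5, C8, C3 and C7. The step drawn here, read from left to right, is a [3,3] rearrangement of an O-allylic thiono compound to the S-allylic thiolo compound, drawn as one step. In the reactant, S9 is doubly bonded to C4, which also carries O5 and a methylthio group. O5 is joined to the methylene carbon C8, and C3 and C7 share the carbon-carbon double bond, with bromine on C7. In the drawn product, C7 bears both bromine and S9. S9-C7 is the new bond and O5-C8 is lost. C4-O5 rises to a double bond and S9-C4 drops to a single bond. C8-C3 rises to a double bond and C3-C7 drops to a single bond. Throughout, the bond orders are of Wiberg's kind, in the IAO basis and the charges are IAO charges, at B3LYP-D3(BJ)/def2-SVP. How long are the two key bonds at the saddle point, and which has come further? Where does that point lie between reactant and product?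

The ring at the saddle point is a boat, and the structure has a single imaginary frequency of 357i cm-1. Its geometry shows S9-C7 at 2.59 Å and O5-C8 at 2.00 Å at the transition state. Beside these stand an O5-C8 distance of 1.44 Å at the reactant end of the path and an S9-C7 distance of 1.84 Å at the product end of the path. The bond orders at the saddle point are S9-C7 with a bond order of 0.32 at the transition state and O5-C8 with a bond order of 0.34. In terms of progress, S9-C7 has made 32% of its change in bond order, and O5-C8 has made 61% of its change in bond order. Along the path S9-C7 lags behind O5-C8. On average the two forming and breaking bonds stand at 47% of their change in bond order at the transition state, and this is a central transition state. The path has a single stage.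

What happens to the charge on the oxygen as its bond to C8 stretches? O5 carries a charge of -0.30 e on O5 at the reactant end of the path and a charge of -0.39 e on O5 at the transition state. The sulfur S9 carries a charge of -0.20 e on S9 at the reactant end of the path and a charge of -0.19 e on S9 at the transition state.

How high is the climb, and where does the step end? Here energies are given in free energy (harmonic, 1 M) at ωB97X-D/def2-TZVP//B3LYP-D3(BJ)/def2-SVP in the gas phase and a barrier is counted from the reactant at its lowest located minimum, unless something else is named. The calculation gives a barrier that comes to 31.8 kcal/mol in free energy (harmonic, 1 M) above the reactant at its lowest located minimum at ωB97X-D/def2-TZVP//B3LYP-D3(BJ)/def2-SVP in the gas phase. The step closes with a reaction energy that comes to -13.5 kcal/mol in free energy (harmonic, 1 M) between the reactant and the product, each at its lowest located minimum at ωB97X-D/def2-TZVP//B3LYP-D3(BJ)/def2-SVP in the gas phase.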